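The drawing comes before anything else: `CN(C)C(=O)C(C)(C)[C:4]#[CH:2].C[S:8][OH:7]>>CN(C)C(=O)C(C)(C)/[CH:4]=[CH:2]/[S@:8](C)=[O:7]`. C4 carries a quaternary carbon, and that carbon holds two methyl groups and the dimethylamide group. C2 is the open end of the alkyne and holds one hydrogen. On the other molecule, S8 bears a methyl group and O7, and O7 bears H7. Partner A is `[CH:2]#[C:4]C(C)(C)C(=O)N(C)C`, which bears C2 and C4, and partner B is `C[S:8][OH:7]`, which bears H7, O7 and S8. As drawn, from left to right, this step is a syn addition of a sulfenic acid to an alkyne over five centres, giving the vinyl sulfoxide.

Two bonds form, C4-H7 and C2-S8, and O7-H7 breaks, while the triple bond C4-C2 ends up a double bond and the single bond O7-S8 rises to a double bond. So H7 has to cross from oxygen to C4, and sulfur has to reach C2. How long are these bonds at the saddle point, how far has each come, and is there any intermediate on the way?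

The optimised saddle point has lengths of 1.45 Å for C4-H7 and 2.34 Å for C2-S8 and 1.16 Å for O7-H7 at the transition state, with a single imaginary frequency of 942i cm-1. The hydrogen starts from O7-H7 measuring 0.98 Å at the reactant end of the path, and the new bonds settle at C4-H7 measuring 1.10 Å at the product end of the path and C2-S8 measuring 1.81 Å. The bond orders are of Wiberg's kind, in the IAO basis and the charges are IAO charges, at B3LYP-D3(BJ)/def2-SVP. On average the three forming and breaking bonds stand at 41% of their change in bond order at the transition state, and the saddle point is central. C2-S8 stands at 47% of its change in bond order at the transition state. As for the hydrogen, O7-H7 and C4-H7 are about equally far along at the transition state, and along the path O7-H7 and C4-H7 change together. The path has a single stage.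

Which partner gives electrons as the atoms meet? Partner B has given up 0.18 e of charge at the transition state, and partner A has taken up 0.18 e of charge at the transition state.

Now the energies: energies are given in free energy (harmonic, 1 M) at B3LYP-D3(BJ)/def2-TZVP//B3LYP-D3(BJ)/def2-SVP in the gas phase and a barrier is counted from the separated molecules, unless something else is named. What does it cost to bend each partner into shape, and what comes back from their contact? In the calculation, the 18.9 kcal/mol of electronic energy to distort partner A, the 18.7 kcal/mol of electronic energy to distort partner B and the electronic interaction energy of -29.8 kcal/mol between them add up to the barrier of 7.8 kcal/mol in electronic energy above the separated molecules at B3LYP-D3(BJ)/def2-SVP in the gas phase. How high is the climb in free energy? The computed path has a 19.8 kcal/mol barrier at B3LYP-D3(BJ)/def2-TZVP//B3LYP-D3(BJ)/def2-SVP in the gas phase, in free energy (harmonic, 1 M), above the separated molecules. Where does the step end? It closes with a -17.9 kcal/mol reaction energy at B3LYP-D3(BJ)/def2-TZVP//B3LYP-D3(BJ)/def2-SVP in the gas phase, in free energy (harmonic, 1 M), between the separate, relaxed molecules of the two sides.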